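`C[c:6]1[n:7][cH:2][cH:1][n:8][n:10]1.C[C:9](C)=[CH2:4]>>C[C@:6]12[N:7]=[CH:2][C@H:1]([N:8]=[N:10]1)[C:9](C)(C)[CH2:4]2`

`C[c:6]1[n:7][cH:2][cH:1][n:8][n:10]1.CC(=O)N[C:9](C)=[CH2:4]>>CC(=O)N[C@@:9]1(C)[C@@H:1]2[CH:2]=[N:7][C@@:6](C)([N:10]=[N:8]2)[CH2:4]1`

Taken from left to right as drawn, each of the two reactions is a Diels-Alder reaction of an azine with an alkene or allene.

The two reactions differ at one position: where the methyl member carries a methyl group on C9, the acetamido member carries an acetamido group, bound to C9 through its nitrogen. On the left-hand side of each reaction stand two molecules. One, the same in both members, is a six-membered ring of C6, N7, C2, C1, N8 and N10, with a methyl group on C6. The other is an alkene with C4 as its methylene end and C9 as its other double-bonded carbon, which also bears a methyl group beside the changed group. On the right-hand side of each stands one bicyclic molecule, with C6 and C1 as its bridgeheads, linked by three two-atom bridges: N7-C2, N10-N8 and C4-C9. Two bonds form, C6-C4 and C1-C9. C4-C9 drops to a single bond. C6-N10, C6-N7, N8-C1 and C2-C1 each drop to a single bond, while N10-N8 and N7-C2 each rise to a double bond. The changed group sits directly on C9, an atom whose bonds change: on the left-hand side on an alkene carbon, on the right-hand side on a ring carbon bonded to C1 and C4.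

Reactants and products keep the structures optimised at B3LYP-D3(BJ)/def2-SVP, at whichever level their energy is computed; which member has the lower, that is the more negative, reaction energy is said only for differences above 1.0 kcal/mol; right-hand side less left-hand side, taken between the separate, relaxed molecules of the two sides: that is either member's reaction energy; what is compared throughout is the electronic reaction energy in the gas phase.

The methyl member's reaction energy at B3LYP-D3(BJ)/def2-SVP amounts to -12.5 kcal/mol, the acetamido member's to -10.9 kcal/mol: a difference of 1.6 kcal/mol, and the methyl member lies lower.

At B3LYP-D3(BJ)/def2-TZVP the methyl member shows a reaction energy of -6.9 kcal/mol, the acetamido member one of -5.8 kcal/mol: the methyl member is lower in reaction energy by 1.1 kcal/mol.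

The acetamido member's reaction energy less the methyl member's equals the energy of an exchange on paper, in which the acetamido member's reaction runs forwards and the methyl member's backwards.

Between B3LYP-D3(BJ)/def2-SVP and B3LYP-D3(BJ)/def2-TZVP the shifts in reaction energy are +5.6 kcal/mol for the methyl member, +5.1 kcal/mol for the acetamido member; the difference between the two changes by 0.5 kcal/mol, from +1.6 kcal/mol to +1.1 kcal/mol.

From 277 reactions of this class 319 pairs were formed and counted: the median sizes are 5.9 kcal/mol for the shift of a reaction energy and 0.6 kcal/mol for the change of a difference; in eight pairs out of ten the change stays at 1.2 kcal/mol or less; a lower member can be named at B3LYP-D3(BJ)/def2-SVP in 233 pairs: at B3LYP-D3(BJ)/def2-TZVP the same member is lower in 206, the other in none, and the call is too close in 27; the pairs counted for the class include this pair.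

Looking ahead to the next pair of this class, take the difference at B3LYP-D3(BJ)/def2-TZVP to be its value at B3LYP-D3(BJ)/def2-SVP: within 1.2 kcal/mol of that value eight times out of ten; the ranking is kept in 206 of 233 ranked pairs; for a single reaction energy the median shift is 5.9 kcal/mol: at least twice a difference's 0.6 kcal/mol; what is measured is the change of level, not the error of either level.

Held against that rule, this pair's difference changes by 0.5 kcal/mol, within the rule's 1.2 kcal/mol; the methyl member stays the lower member, at B3LYP-D3(BJ)/def2-SVP and at B3LYP-D3(BJ)/def2-TZVP.

How often such an estimate holds was counted on some computed cases of the class; for further cases it may hold less often.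

On the same geometries the more reliable ωB97M-V/def2-TZVP gives reaction energies of -17.1 kcal/mol for the methyl member and -16.7 kcal/mol for the acetamido member.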